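`COC(=O)O[C:6]1=[C:7](C(=O)OC)[C:9](=[O:10])[C:1](=[O:2])[O:8]1`

The reactant is built on a five-membered ring with one oxygen in it. C6 carries a carbonate group through an oxygen and is double-bonded to C7, which carries a methyl ester group. C9 is a ketone carbon bearing O10, and it is bonded to both C7 and C1. C1 bears O2 and is a carbonyl carbon as well, so two carbonyl carbons stand side by side in the ring. The ring oxygen O8 links C1 back to C6. The reaction as drawn is `COC(=O)O[C:6]1=[C:7](C(=O)OC)[C:9](=[O:10])[C:1](=[O:2])[O:8]1>>COC(=O)O[C:6]([C:7](C(=O)OC)=[C:9]=[O:10])=[O:8].[C-:1]#[O+:2]`. The step drawn here, read from left to right, is a loss of carbon monoxide from a furan-2,3-dione to an alpha-oxoketene.

On the right of the arrow the ring is gone. C6 now carries the carbonate group and O8, C7 carries the ester group, and C9 with O10 completes the ketene on C7. C1 and O2 stand apart as carbon monoxide. Two bonds break, O8-C1 and C1-C9. O8-C6 rises to a double bond, C9-C7 rises to a double bond, C1-O2 rises to a triple bond, and C7-C6 drops to a single bond.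

From the structures alone, the forecaster pictured the whole change as an electron reorganisation around the ring. It expected a single saddle point, no intermediate and a path in one stage. The two breaking bonds should differ in strength. The forecaster argued that C1-C9 would be intrinsically weak because it joined two electron-poor carbonyl carbons. The forecaster judged that O8-C1 would be strengthened by donation from O8 into the carbonyl of C1. C1-C9 should therefore stretch first, with O8-C1 following once the leaving carbon had begun to look like a carbonyl with a developing lone pair. Two bonds would have to go, and compensating bond formation would lag at the saddle point. From this the forecaster inferred a transition state central on the path, and it guessed a value for the barrier as well.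

Three questions lie on the way along the path: in which sequence the two ring bonds of the leaving carbon go, where the saddle point stands, and how high it is. The level is B3LYP-D3(BJ)/def2-SVP in the gas phase and the energies are given in electronic energy, unless something else is named; a barrier is counted from the minimum at the reactant end of the path. Bond orders are Wiberg bond orders in the IAO basis. The atoms to watch are C1 and its two ring neighbours, O8 and C9, and the lengths and orders of their links are the quantities to compare from one point to the next. 2% into the stretch of the path in which the bonds change, the electronic energy at B3LYP-D3(BJ)/def2-SVP in the gas phase stands at 3.8 kcal/mol above the minimum at the reactant end of the path; O8-C1 is 1.52 Å long (bond order 0.79), C1-C9 is 1.59 Å long (0.85).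

Do these two bonds change together or one after the other? O8-C1 is half changed at 21% of the stretch of the path in which the bonds change, and C1-C9 is half changed at 44% of that stretch. Now the sequence. The blind forecast that C1-C9 would change before O8-C1 along the path does not hold: along the path C1-C9 lags behind O8-C1. The overall form of the path comes next: the forecast that the path would run in one stage holds: along the path the bonds change in one stage.

Where, then, does the saddle point stand? The transition state lies at 46% of the stretch of the path in which the bonds change. At the transition state, C1-C9 is less advanced than O8-C1. The blind forecast that the transition state would be central does not hold: judged by how far the bond changes have come, the transition state is late.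

How high does the energy stand at that saddle point? The path has a barrier of 20.1 kcal/mol in electronic energy above the minimum at the reactant end of the path at B3LYP-D3(BJ)/def2-SVP in the gas phase. Right beside it stands a barrier of 19.1 kcal/mol in electronic energy above the minimum at the reactant end of the path at ωB97M-V/def2-TZVP//B3LYP-D3(BJ)/def2-SVP in the gas phase. The blind forecast of 33.0 kcal/mol for the barrier in electronic energy above the minimum at the reactant end of the path at B3LYP-D3(BJ)/def2-SVP in the gas phase lies 12.9 kcal/mol over the calculated value.

Past the saddle point the same atoms are the ones to look at once more, together with the energy of the system at that stage. 99% into the stretch of the path in which the bonds change, the electronic energy at B3LYP-D3(BJ)/def2-SVP in the gas phase stands at 13.2 kcal/mol above the minimum at the reactant end of the path; O8-C1 is 2.53 Å long (bond order 0.05), C1-C9 is 2.69 Å long (0.05). The point at 99% of that stretch is not the path's end: its energy stands 7.4 kcal/mol above the minimum at the product end of the path. The calculation gives a reaction energy in electronic energy between the minima at the two ends of the path at B3LYP-D3(BJ)/def2-SVP in the gas phase that comes to 5.8 kcal/mol.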